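`Clc1ccc([N:2]=[N+:7]=[N-:6])cc1.C[C:4]#[C:5]C(F)(F)F`

What can be read off the structures? In the azide, N2 carries a para-chlorophenyl ring and is joined to N7, which is joined to N6. In the alkyne, C4 carries a methyl group and C5 carries a trifluoromethyl group. The reaction as drawn is `Clc1ccc([N:2]=[N+:7]=[N-:6])cc1.C[C:4]#[C:5]C(F)(F)F>>C[c:4]1[n:2](-c2ccc(Cl)cc2)[n:7][n:6][c:5]1C(F)(F)F`. The step drawn here, read from left to right, is a 1,3-dipolar cycloaddition of an azide to an alkyne.

Which bonds have to be made? N2-C4 forms and N6-C5 forms, so the methyl group ends up on the ring carbon beside the nitrogen that bears the aryl ring. The product holds a five-membered ring with three nitrogens and two carbons.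

The saddle point and the minima on both sides were optimised at B3LYP-D3(BJ)/def2-SVP, and every other level named below is a single point on those geometries. Two things have to be known. How high is the barrier? And how far does that number differ from level to level?

Here the level is B3LYP-D3(BJ)/def2-SVP in the gas phase, energies are told in electronic energy and a barrier is measured from the separated molecules, save where something else is named. For the barrier, the calculation brings a barrier of 13.4 kcal/mol in electronic energy above the separated molecules at B3LYP-D3(BJ)/def2-SVP in the gas phase.

What does a level in another basis set give? A single point on those geometries brings a barrier of 18.8 kcal/mol in electronic energy above the separated molecules at B3LYP/6-31G(d)//B3LYP-D3(BJ)/def2-SVP in the gas phase. In that same basis set, a second single point brings a barrier of 11.8 kcal/mol in electronic energy above the separated molecules at B3LYP-D3(BJ)/6-31G(d)//B3LYP-D3(BJ)/def2-SVP in the gas phase. And with another functional? The next single point comes to a barrier of 13.5 kcal/mol in electronic energy above the separated molecules at PBE0-D3(BJ)/def2-SVP//B3LYP-D3(BJ)/def2-SVP in the gas phase. Its partner in another basis set comes to a barrier of 16.4 kcal/mol in electronic energy above the separated molecules at PBE0-D3(BJ)/def2-TZVP//B3LYP-D3(BJ)/def2-SVP in the gas phase. A last functional remains, and the calculation assigns it a barrier of 21.0 kcal/mol in electronic energy above the separated molecules at ωB97X-D/def2-TZVP//B3LYP-D3(BJ)/def2-SVP in the gas phase.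

What separates the two sides of the arrow? The starting figure is a reaction energy of -71.5 kcal/mol in electronic energy between the separate, relaxed molecules of the two sides at B3LYP-D3(BJ)/def2-SVP in the gas phase. Next stand a reaction energy of -65.6 kcal/mol in electronic energy between the separate, relaxed molecules of the two sides at B3LYP/6-31G(d)//B3LYP-D3(BJ)/def2-SVP in the gas phase and a reaction energy of -73.2 kcal/mol in electronic energy between the separate, relaxed molecules of the two sides at B3LYP-D3(BJ)/6-31G(d)//B3LYP-D3(BJ)/def2-SVP in the gas phase. The following pair is a reaction energy of -80.2 kcal/mol in electronic energy between the separate, relaxed molecules of the two sides at PBE0-D3(BJ)/def2-SVP//B3LYP-D3(BJ)/def2-SVP in the gas phase and a reaction energy of -74.0 kcal/mol in electronic energy between the separate, relaxed molecules of the two sides at PBE0-D3(BJ)/def2-TZVP//B3LYP-D3(BJ)/def2-SVP in the gas phase. The remaining single point brings a reaction energy of -71.0 kcal/mol in electronic energy between the separate, relaxed molecules of the two sides at ωB97X-D/def2-TZVP//B3LYP-D3(BJ)/def2-SVP in the gas phase.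

A sceptic still wants each barrier set against the one from the level of the optimisation, one at a time and in the same order. For the level in another basis set, from B3LYP-D3(BJ)/def2-SVP to B3LYP/6-31G(d)//B3LYP-D3(BJ)/def2-SVP the barrier, counted from the separated molecules, rises by 5.4 kcal/mol (this shift includes the effect of dropping the dispersion correction); both barriers are in electronic energy in the gas phase. For the second single point in that basis set, from B3LYP-D3(BJ)/def2-SVP to B3LYP-D3(BJ)/6-31G(d)//B3LYP-D3(BJ)/def2-SVP the barrier, counted from the separated molecules, falls by 1.6 kcal/mol; both barriers are in electronic energy in the gas phase. Turning to another functional, from B3LYP-D3(BJ)/def2-SVP to PBE0-D3(BJ)/def2-SVP//B3LYP-D3(BJ)/def2-SVP the barrier, counted from the separated molecules, moves by 0.1 kcal/mol: the two values count as about the same; both barriers are in electronic energy in the gas phase. With the basis set changed as well, from B3LYP-D3(BJ)/def2-SVP to PBE0-D3(BJ)/def2-TZVP//B3LYP-D3(BJ)/def2-SVP the barrier, counted from the separated molecules, rises by 3.0 kcal/mol; both barriers are in electronic energy in the gas phase. Finally, from B3LYP-D3(BJ)/def2-SVP to ωB97X-D/def2-TZVP//B3LYP-D3(BJ)/def2-SVP the barrier, counted from the separated molecules, rises by 7.6 kcal/mol; both barriers are in electronic energy in the gas phase.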